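`FC(F)[CH2:5][OH:7].COC[CH:4]=[O:1]>>FC(F)[CH:5]=[O:7].COC[CH2:4][OH:1]`

`FC(F)[CH2:5][OH:7].C1CC1[CH:4]=[O:1]>>FC(F)[CH:5]=[O:7].C1CC1[CH2:4][OH:1]`

The two reactions shown share their class: either one, taken from left to right as drawn, is an uncatalysed transfer of two hydrogens from an alcohol to a carbonyl group.

Both reactions use the same alcohol, difluoroethanol, with H5 on its carbon C5 and H7 on its oxygen O7. Each also has an aldehyde with carbonyl carbon C4 and carbonyl oxygen O1. On the left-hand side of the methoxymethyl member, the alcohol stands beside methoxyacetaldehyde; on the left-hand side of the cyclopropyl member, it stands beside cyclopropanecarbaldehyde. The right-hand side of each member has difluoroacetaldehyde, with its carbonyl group at C5 and O7, plus a primary alcohol built on C4 and O1. That second product carries a methoxymethyl group in the methoxymethyl member and a cyclopropyl group in the cyclopropyl member.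

For a chemist drawing the arrows' end points, the bookkeeping is the same in both members. The right-hand side has two bonds that the left-hand side lacks, H5-C4 and H7-O1. Gone are H5-C5 and O7-H7. C5-O7 rises to a double bond, and C4-O1 drops to a single bond.

The one group changed is the group on C4. It sits directly on that atom, whose bonds change, on both sides of the reaction. The methoxymethyl group is attached through its methylene carbon, and the cyclopropyl group through a carbon of its three-membered ring. On both sides, the group stands on a different molecule from C5 and O7.

Reaction energies are ranked with their signs, the more negative being the lower, and not ranked at 1.0 kcal/mol or less apart; neither the level nor the medium changes: each number is a reaction energy at B3LYP-D3(BJ)/def2-SVP in the gas phase; for both members the reaction energy is taken between the separate, relaxed molecules of the two sides, right-hand side less left-hand side; reactants and products keep the structures optimised at B3LYP-D3(BJ)/def2-SVP, where their harmonic frequencies are computed as well; in the free energies the temperature is 298.15 K and each molecule is an ideal gas at 1 atm.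

The methoxymethyl member has a reaction energy of 4.4 kcal/mol in electronic energy, the cyclopropyl member one of 11.9 kcal/mol; the two differ by 7.5 kcal/mol, with the methoxymethyl member the lower.

The reaction energies in free energy are 4.1 kcal/mol (the methoxymethyl member) and 11.1 kcal/mol (the cyclopropyl member): a difference of 7.0 kcal/mol, and the methoxymethyl member lies lower.

On paper, the cyclopropyl member's reaction forwards and the methoxymethyl member's backwards add up to an exchange, whose energy is the cyclopropyl member's reaction energy less the methoxymethyl member's.

The shifts from electronic energy to free energy are -0.3 kcal/mol (the methoxymethyl member) and -0.8 kcal/mol (the cyclopropyl member); that takes the difference from +7.5 kcal/mol to +7.0 kcal/mol: a change of 0.5 kcal/mol.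

For this class the count runs over 242 pairs, which draw on 215 reactions: a pair's difference changes by a median of 0.4 kcal/mol, against 0.9 kcal/mol for a reaction energy alone, both as sizes; in eight pairs out of ten the change is 0.9 kcal/mol or less; a lower member can be named in electronic energy in 153 pairs: in free energy the same member is lower in 142, the other in none, and the call is too close in 11; that count includes this pair.

Looking ahead to the next pair of this class, take the difference as it stands in electronic energy and use that value in free energy: eight pairs out of ten stay within 0.9 kcal/mol; the ranking is kept in 142 of 153 ranked pairs; single reaction energies are shifted at least twice as much, 0.9 kcal/mol against 0.4 kcal/mol in the median; agreement between the two settings is counted; the accuracy of the harmonic treatment is a separate matter.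

The rule, applied to this pair, misses by 0.5 kcal/mol, within the 0.9 kcal/mol allowed; in electronic energy as in free energy, the lower reaction energy belongs to the methoxymethyl member.

How often such an estimate holds was counted on some computed cases of the class; for further cases it may hold less often.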